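At the reactant end of the path, before any bond has started to change, two separate molecules are present, and the step as a whole runs `O=c1o[cH:1][cH:7][cH:9][cH:3]1.N#Cc1cccc([CH:2]=[CH2:4])c1>>N#Cc1cccc([C@H:2]2[C@@H:3]3C(=O)O[C@@H:1]([CH:7]=[CH:9]3)[CH2:4]2)c1`. As drawn, from left to right, this step is a Diels-Alder reaction of a 2-pyrone with an alkene.

The pyrone `O=c1[cH:3][cH:9][cH:7][cH:1]o1` is a six-membered ring of five carbons and one oxygen. The ring oxygen is bonded to the carbonyl carbon and to C1. From C1 the ring continues through C7 and C9 to C3, and C3 is bonded back to the carbonyl carbon. These four carbons, each bearing one hydrogen, are the diene of this step. Its two ends have different neighbours: C1 stands next to the ring oxygen of the ester group, and C3 stands next to the carbonyl carbon of that same group. The alkene `[CH2:4]=[CH:2]c1cccc(C#N)c1` has its double bond between C2 and C4. C2 bears one hydrogen and a benzene ring, and C4 is a methylene end with two hydrogens. The benzene ring also carries a cyano group, and one ring carbon lies between the carbon bearing C2 and the carbon bearing the cyano group.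

Two bonds form. C3-C2 joins the diene end beside the carbonyl carbon to the alkene carbon bearing the aryl group, and C1-C4 joins the diene end beside the ring oxygen to the methylene end. As drawn, no bond breaks. In the same step, C3-C9 drops to a single bond, C7-C1 drops to a single bond and C2-C4 drops to a single bond, while C9-C7 rises to a double bond.

The product `N#Cc1cccc([C@@H:2]2[CH2:4][C@@H:1]3[CH:7]=[CH:9][C@H:3]2C(=O)O3)c1` is bicyclic, with C1 and C3 as its bridgeheads. Three bridges of two atoms each connect them: C7 and C9, now joined by the double bond; C4 and C2; and the ring oxygen with the carbonyl carbon, so the ester group stays in the skeleton. C1 holds a hydrogen, the ring oxygen, C7 and C4. C3 holds a hydrogen, the carbonyl carbon, C9 and C2. C2 holds a hydrogen, the aryl group, C3 and C4, and C4 remains a methylene group, now between C1 and C2.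

Counted from the complex of the two partners, the energies are electronic, at B3LYP-D3(BJ)/def2-SVP in the gas phase; how far a bond has come is measured by the share made of its change in Wiberg bond order from end to end of the path. 22.9 kcal/mol is the barrier, -13.9 kcal/mol the reaction energy. The saddle point in numbers: C3-C2 2.46 Å (bond order 0.27) and C1-C4 2.00 Å (bond order 0.50). 40%: so far, on the mean, the two forming bonds have come at the saddle point; over 181 steps of the class, computed alike, the median is 40%, and the middle eight tenths run from 37% to 43%: this step lies inside that span. These steps split at their median reaction energy, -14.4 kcal/mol: the more downhill half has its saddle points at a median of 40%, the other half at 41%: within a point of each other: in this class the two halves do not part; this step is of the less downhill half. Taken class by class, 167 classes computed alike: the classes' saddle points lie at a median of 26% in the third with the most downhill median reaction energies (-107.9 kcal/mol to -35.0 kcal/mol), 39% in the middle third, 51% in the third at the uphill end (-7.8 kcal/mol to +38.4 kcal/mol); this step's class, at -14.4 kcal/mol, belongs to the middle third; for related steps textbooks know this direction, the more downhill the earlier the saddle point, as the Hammond postulate. A next step of this step's class has 3 points to allow for around the class's median: eight of ten or more of its steps keep within that. B3LYP-D3(BJ)/def2-SVP puts this step's reaction energy too high: on the same geometries ωB97M-V/def2-TZVP gives -21.3 kcal/mol. At ωB97M-V/def2-TZVP the median reaction energy for this step's class would be about -21 kcal/mol in place of -14.4 kcal/mol.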